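Let us begin with what the forecaster could see. It had the structures and the bonds that change, and you start from the same view. What could it not see? Any energy, any distance, any bond order from the calculation. Here is the step as drawn: `Fc1c(F)c(F)c([C:7]2=[CH:3][CH:2]=[CH:4][CH2:8][S:9]2)c(F)c1F>>Fc1c(F)c(F)c([C:7](/[CH:3]=[CH:2]\[CH:4]=[CH2:8])=[S:9])c(F)c1F`.

Read the left side with me. What do you find? A six-membered ring made of S9, C7, C3, C2, C4 and C8, with C8 as the saturated methylene carbon and a pentafluorophenyl group on C7. The ring carries two double bonds, C7-C3 and C2-C4. Now the right side. The ring is gone, C7 stands double-bonded to S9, and a four-carbon chain runs out to a methylene end at C8. Which bond breaks? S9-C8, and it is the only one that does.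

As drawn, from left to right, this step is a six-electron ring opening of a 2H-thiopyran, in which the bond from sulfur to the saturated ring carbon breaks, to an open-chain thiocarbonyl compound with a cis middle double bond.

What happens to the others? C7-C3 and C2-C4 each drop to a single bond. C2-C3, C4-C8 and S9-C7 each rise to a double bond.

What would somebody make of this with only the drawing in hand? The forecaster reasoned that a carbon-sulfur double bond would be a weak, poorly overlapping link. It concluded that opening the ring should cost energy overall and that the closed ring should be the more stable arrangement. The forecaster argued that an uphill opening would shift the transition state toward the product side. It expected a late transition state, with S9-C8 already much elongated and with considerable thiocarbonyl character at C7 and S9. And the height of the barrier? The forecaster thought that the long, soft carbon-sulfur bond would stretch readily and that this would help. It reasoned that the uphill balance would push the barrier up again. From these two pulls the forecaster inferred one figure for the barrier and one distance for S9-C8.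

Now to the calculation. Unless something else is named, barriers are counted from the reactant at its lowest located minimum and given in electronic energy, in the gas phase, at ωB97M-V/def2-TZVP//B3LYP-D3(BJ)/def2-SVP.

How high is the climb? The calculation gives a 34.2 kcal/mol barrier at ωB97M-V/def2-TZVP//B3LYP-D3(BJ)/def2-SVP in the gas phase, in electronic energy, above the reactant at its lowest located minimum. The blind forecast of 33.0 kcal/mol for the barrier in electronic energy above the reactant at its lowest located minimum at ωB97M-V/def2-TZVP//B3LYP-D3(BJ)/def2-SVP in the gas phase was 1.2 kcal/mol too low, which counts as a hit.

And the balance of the whole step? Here you have a reaction energy of 21.3 kcal/mol at ωB97M-V/def2-TZVP//B3LYP-D3(BJ)/def2-SVP in the gas phase, in electronic energy, between the reactant and the product, each at its lowest located minimum.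

What does the path look like? The path has a single stage, and its transition state carries a single imaginary frequency of 283i cm-1.

Turn next to the breaking bond. The optimised structures have S9-C8 at 1.83 Å at the reactant end of the path and S9-C8 at 2.60 Å at the transition state. The forecast of 2.35 Å for S9-C8 was 0.25 Å too short.

To follow the electrons you need a measure: by bond order is meant the Wiberg bond order in the IAO basis, by charge the IAO charge, at B3LYP-D3(BJ)/def2-SVP. What happens at the two ends of the breaking bond? The sulfur end carries 0.18 e on S9 at the reactant end of the path and -0.01 e on S9 at the transition state. The carbon end carries -0.32 e on C8 at the reactant end of the path and -0.20 e on C8 at the transition state.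

How far have the bonds come? The breaking bond shows a bond order of 0.32 for S9-C8, and S9-C8 stands at 74% of its change in bond order. Around the opening ring you read a bond order of 1.54 for S9-C7, a bond order of 1.56 for C8-C4 and a bond order of 1.47 for C2-C3. The two bonds drawn double on the left stand at a bond order of 1.33 for C4-C2 and a bond order of 1.32 for C3-C7.

Where on the path does this put the saddle point? The blind forecast that the transition state would be late holds: this is a late transition state.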